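To the forecaster, the step was a shift of one hydrogen between two neighbouring ring carbons. The reaction reads `Nc1c[cH:6][cH:8][o:7]1>>NC1=C[CH2:6][C-:8]=[O+:7]1`. The reactant `Nc1c[cH:6][cH:8][o:7]1` is a five-membered ring of four carbons and one oxygen, with an amino group on the carbon at the other side of O7. H8 stands on C8, the carbon bonded to O7, and C6 is the ring neighbour of C8. In the step C8-H8 breaks and C6-H8 forms. The reacting atoms H8, C6 and C8 make up a ring of three atoms at the transition state. In the product `NC1=C[CH2:6][C-:8]=[O+:7]1`, C6 bears two hydrogens, C8 bears none and is drawn with a negative formal charge, and O7 is drawn with a positive one.

The forecaster reasoned that the ring would give up its cyclic stabilization when C6 becomes saturated. It reasoned that C8 would be left as a carbene-like centre supported only by donation from the neighbouring oxygen. The forecaster thought that the amino group could offer some support to the positive oxygen, but that it would take no direct part and could not make good the loss. The forecaster argued that the reverse shift should be easy, so that the barrier from the ring side should consist chiefly of the energy cost of the product plus a small extra cost for the bridging hydrogen. A very high barrier was therefore expected. Since the step was expected to cost so much energy, the forecaster concluded that the transition state should be late and should look like the product. The migrating hydrogen was pictured as bridging the two carbons in a three-centre arrangement. The new bond to C6 was expected to be close to its final length, while the old bond to C8 was expected to be clearly stretched.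

The geometry comes before the energy. On the course of the path, the path runs in one stage. At the start the calculation gives C8-H8 measuring 1.08 Å at the reactant end of the path. The saddle point shows C6-H8 at 1.25 Å and C8-H8 at 1.43 Å at the transition state. For the bond that H8 ends up in, the calculation gives C6-H8 measuring 1.11 Å at the product end of the path.

The electronic side of the shift needs a convention: the charges are IAO charges and the bond orders are of Wiberg's kind, in the IAO basis. For the bonds to H8, the calculation gives a bond order of 0.54 for C6-H8 at the transition state and a bond order of 0.36 for C8-H8. In terms of progress, C6-H8 has made 60% of its change in bond order, and C8-H8 has made 64% of its change in bond order. On the relation between the two, at the transition state, C8-H8 and C6-H8 are about equally far along. The calculation also yields a synchronicity of 0.97 at the transition state. The two ring bonds at C8 are described by a bond order of 1.25 for C6-C8 at the transition state and a bond order of 1.14 for C8-O7. The charge on the carbon that gives up the hydrogen is found as -0.02 e on C8 at the reactant end of the path and then -0.13 e on C8 at the transition state. For the hydrogen itself the calculation gives 0.15 e on H8 at the reactant end of the path and 0.22 e on H8 at the transition state.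

The question of height remains. Throughout, energies are given in electronic energy at B3LYP-D3(BJ)/def2-SVP in the gas phase, unless something else is named, and a barrier is counted from the minimum at the reactant end of the path. For the hydrogen shift the calculation gives a barrier of 65.7 kcal/mol in electronic energy above the minimum at the reactant end of the path at B3LYP-D3(BJ)/def2-SVP in the gas phase. For the step from ring to product it gives a reaction energy of 56.8 kcal/mol in electronic energy between the minima at the two ends of the path at B3LYP-D3(BJ)/def2-SVP in the gas phase.

The guesses can now be taken one at a time. On the height, the blind forecast of 78.0 kcal/mol for the barrier in electronic energy above the minimum at the reactant end of the path at B3LYP-D3(BJ)/def2-SVP in the gas phase came out 12.3 kcal/mol too high. On the place of the saddle point along the path, the blind forecast that the transition state would be late holds: this is a late transition state. On the bond to the receiving carbon, the blind forecast of 1.28 Å for C6-H8 at the transition state came out 0.03 Å too long, which counts as a hit. On the bond to the carbon next to oxygen, the forecast of 1.42 Å for C8-H8 came out 0.01 Å too short, which counts as a hit.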